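Picture somebody handed only the two drawings, `CC(=O)OC(N)C=O` and `CC1(OC=O)OC1N`, and asked what the saddle point between them looks like. The forecaster thought at once of a formyl group walking from carbon to oxygen while a small ring closes. Let us read that off the drawings ourselves. With labels the step is `C[C:9](O[CH:6](N)[CH:1]=O)=[O:2]>>C[C:9]1([O:2][CH:1]=O)O[CH:6]1N`. C1 is the aldehyde carbon, C6 the carbon that bears the amino group, C9 the acetyl carbon and O2 its carbonyl oxygen. C6-C1 breaks. C1-O2 forms, and the formyl group ends up on oxygen as a formate. C6-C9 forms, so C9, the ester oxygen and C6 make a three-membered ring in the product.

How did the reasoning go on from there? The forecaster reasoned that the amino group would steady positive character on C6 as the formyl group leaves. It mistakenly thought the formyl group a poor migrating group, since its carbon should already be short of electrons; in fact formyl groups generally migrate well. The forecaster judged that the small ring with its oxygen substituents should make the product costly. It expected that cutting a strong carbon-carbon bond while building such a ring would come at a high price. That was the road to its figure for the barrier.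

And the geometry? The forecaster argued that a costly product should pull the saddle point toward the product side. It expected the new bond from the formyl carbon to oxygen to be the more developed of the two forming bonds, and it expected the ring-closing bond to be the longer one.

Now to the optimised structure. The reacting atoms C1, O2, C9 and C6 form a ring of four atoms at the saddle point. What is the ring-closing distance there? You find C6-C9 at 1.97 Å at the transition state, against C6-C9 at 1.47 Å at the product end of the path. The blind forecast of 2.10 Å for C6-C9 at the transition state was 0.13 Å too long, which counts as a hit. What about the bond that carries the formyl group onto oxygen? The same structure has C1-O2 at 1.45 Å, and the path ends with C1-O2 at 1.36 Å at the product end of the path. For this second distance, the blind forecast of 1.90 Å for C1-O2 at the transition state was 0.45 Å too long. The bond being given up starts as C6-C1 at 1.53 Å at the reactant end of the path and stands as C6-C1 at 2.26 Å at the transition state.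

Lengths are one yardstick; bond orders are another. A word on definitions before you use them: the bond orders are of Wiberg's kind, in the IAO basis and the charges are IAO charges, at B3LYP-D3(BJ)/def2-SVP. On that scale, C1-O2 has made 76% of its change in bond order at the transition state, and C6-C1 has made 73% of its change in bond order. For the ring closure, C6-C9 has made 41% of its change in bond order. The computed order of events along the path goes the same way: along the path C1-O2 changes before C6-C9. Which motion carries the molecule over the top? The saddle point has a single imaginary frequency of 602i cm-1, and C6-C9 makes up 51% of the stretching of the three forming and breaking bonds in the imaginary mode, while C1-O2 makes up 8% of the stretching of the three forming and breaking bonds in the imaginary mode. Taking the bonds as a group, on average the three forming and breaking bonds stand at 63% of their change in bond order at the transition state. On the place of the saddle point along the path, the blind forecast that the transition state would be late holds: this is a late transition state.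

That leaves the energies, and you need the convention once: unless something else is named, an energy here is an electronic energy at M06-2X/def2-TZVP on geometries from B3LYP-D3(BJ)/def2-SVP in the gas phase, and a barrier is counted from the minimum at the reactant end of the path. How do the two ends of the path compare? The calculation returns a reaction energy in electronic energy between the minima at the two ends of the path at M06-2X/def2-TZVP//B3LYP-D3(BJ)/def2-SVP in the gas phase that comes to 18.7 kcal/mol. How high is the climb? The molecule faces an 80.7 kcal/mol barrier in electronic energy above the minimum at the reactant end of the path at M06-2X/def2-TZVP//B3LYP-D3(BJ)/def2-SVP in the gas phase. As to that height, the blind forecast of 55.0 kcal/mol for the barrier in electronic energy above the minimum at the reactant end of the path at M06-2X/def2-TZVP//B3LYP-D3(BJ)/def2-SVP in the gas phase was 25.7 kcal/mol too low.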